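Look at the drawn structures first. The pyrone `O=c1o[cH:5][cH:9][cH:7][c:3]1C(F)(F)F` carries a trifluoromethyl group on C3, an atom that gains a bond, and C5, the other such atom, stands next to the ring oxygen. Its partner in the first reaction is the alkyne `FC(F)(F)[C:4]#[CH:2]`, with a second trifluoromethyl group on C4 and only a hydrogen on C2. The second reaction keeps the pyrone and changes one thing: the group on C4 becomes dimethoxyboryl, as in `COB(OC)[C:4]#[CH:2]`. The varied group therefore sits directly on a reacting atom. The first reaction as drawn is `O=c1o[cH:5][cH:9][cH:7][c:3]1C(F)(F)F.FC(F)(F)[C:4]#[CH:2]>>O=C1O[C@@H:5]2[CH:9]=[CH:7][C@@:3]1(C(F)(F)F)[C:4](C(F)(F)F)=[CH:2]2`. Two bonds form, C3-C4 and C5-C2, and in the drawn product C7-C9 rises to a double bond, C2-C4 drops from a triple to a double bond, and C3-C7 and C5-C9 drop to single bonds.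

From the structures the forecaster reasoned that the pyrone would be electron-poor, with its lactone carbonyl and its trifluoromethyl group on C3. It reasoned that the trifluoromethyl alkyne would be electron-poor too, so that neither direction of charge transfer would suit the pair. The forecaster expected repulsion between the two trifluoromethyl groups at the forming C3-C4 bond. The forecaster judged that boron would raise the occupied orbital of its alkyne. The forecaster thought the empty p orbital on boron would keep the unoccupied orbital low, and that this alkyne would be able both to give and to take electrons. It expected the dimethoxyboryl alkyne to react through the lower barrier, and it guessed at the size of the gap.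

Energies are given in electronic energy at ωB97M-V/def2-TZVP//B3LYP-D3(BJ)/def2-SVP in the gas phase, unless something else is named, and a barrier is counted from the separated molecules. The blind forecast that the dimethoxyboryl member would have the lower barrier holds: the barrier in electronic energy above the separated molecules at ωB97M-V/def2-TZVP//B3LYP-D3(BJ)/def2-SVP in the gas phase for the trifluoromethyl member, 24.4 kcal/mol, is higher than that for the dimethoxyboryl member, 19.5 kcal/mol. As for the margin, the blind forecast of 3.0 kcal/mol for the gap by which the dimethoxyboryl member would lie below the other, both barriers taken in electronic energy above the separated molecules at ωB97M-V/def2-TZVP//B3LYP-D3(BJ)/def2-SVP in the gas phase, came out 1.9 kcal/mol too small, which counts as a hit.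

Read from one member to the other, the barrier in electronic energy above the separated molecules at ωB97M-V/def2-TZVP//B3LYP-D3(BJ)/def2-SVP in the gas phase of the dimethoxyboryl member lies 4.9 kcal/mol below that of the trifluoromethyl member. In the same calculation, the barrier in electronic energy above the separated molecules at B3LYP-D3(BJ)/def2-SVP in the gas phase for the dimethoxyboryl member, 12.4 kcal/mol, is lower than that for the trifluoromethyl member, 19.2 kcal/mol.

Now the transition states. The varied group stands on C4, and C4 gets its new bond from C3, the carbon with the ring's trifluoromethyl group. That is the bond to look at next. C3-C4 at the transition state of the trifluoromethyl member, 2.42 Å, is shorter than that bond at the transition state of the dimethoxyboryl member, 2.61 Å. The other new bond joins C5 to C2, the alkyne carbon with only a hydrogen on it. C5-C2 at the transition state of the trifluoromethyl member, 2.11 Å, is longer than that bond at the transition state of the dimethoxyboryl member, 1.94 Å. Each member can also be read on its own: C5-C2 at the transition state of the trifluoromethyl member, 2.11 Å, is shorter than C3-C4, 2.42 Å, and C5-C2 at the transition state of the dimethoxyboryl member, 1.94 Å, is shorter than C3-C4, 2.61 Å.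

How far have the bonds got? By bond order is meant the Wiberg bond order in the IAO basis, at B3LYP-D3(BJ)/def2-SVP. At the transition state of the dimethoxyboryl member, C5-C2 is further along than C3-C4. Setting the two members side by side, the mean share of their change in bond order that the two forming bonds have made at the transition state of the trifluoromethyl member, 33%, and that at the transition state of the dimethoxyboryl member, 36%, are about the same. How evenly the two bonds change is the next question. The synchronicity at the transition state of the dimethoxyboryl member, 0.64, is smaller than that at the transition state of the trifluoromethyl member, 0.84. On the position along the path, the transition state is early in both members.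

Where does each step end? In the calculation, the reaction energy in electronic energy between the separate, relaxed molecules of the two sides at ωB97M-V/def2-TZVP//B3LYP-D3(BJ)/def2-SVP in the gas phase for the dimethoxyboryl member, -34.4 kcal/mol, is higher than that for the trifluoromethyl member, -40.9 kcal/mol.

And the C5-C2 distance at the transition state, does it go along with the barrier in this pair?

In this pair the lower barrier in electronic energy above the separated molecules at ωB97M-V/def2-TZVP//B3LYP-D3(BJ)/def2-SVP in the gas phase goes with the shorter C5-C2 distance at the transition state.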